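`C[C:2]([CH3:3])=[CH:9]/[CH:4]=[N:5]/C1CC1>>C[C:2](=[CH2:3])/[CH:9]=[CH:4]\[NH:5]C1CC1`

`C[C:2]([CH3:3])=[CH:9]/[CH:4]=[N:5]/Cc1ccccc1>>C[C:2](=[CH2:3])/[CH:9]=[CH:4]\[NH:5]Cc1ccccc1`

One class holds both reactions shown: taken from left to right as drawn, either one is a [1,5] sigmatropic shift of hydrogen from a methyl group, cis to the imine carbon and facing the lone pair of nitrogen, to the nitrogen of a 1-azadiene, giving a dienamine.

The single change between the two structures is the group on N5: the cyclopropyl member carries a cyclopropyl ring there, the benzyl member a benzyl group. On the left-hand side of each reaction stands the azadiene, with the atoms N5, C4, C9 and C2 in a chain and the methyl carbon C3, bearing H3, attached to C2. On the right-hand side stands the dienamine. For both members the drawn changes are the same. The bond H3-N5 forms and the bond H3-C3 breaks. C3-C2 rises to a double bond, and so does C9-C4. C2-C9 drops to a single bond, and so does C4-N5. The varied group stands on N5, an atom whose bonds change, on the left-hand side and on the right-hand side alike. In the cyclopropyl member a ring carbon is bonded directly to N5. In the benzyl member a methylene carbon is bonded to N5, and the phenyl ring stands one atom away from N5, attached to that methylene carbon.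

For both members the reaction energy is taken between the reactant and the product, each at its lowest located minimum, right-hand side less left-hand side; lower means further towards the negative; at 1.0 kcal/mol or less apart, two reaction energies are too close to call; the level B3LYP-D3(BJ)/def2-SVP and the gas phase are common to the four reaction energies; the four numbers rest on the structures optimised at B3LYP-D3(BJ)/def2-SVP, on which the harmonic frequencies are computed at the same level; free energy is meant at 298.15 K, with each molecule as an ideal gas at 1 atm.

The cyclopropyl member's reaction energy in electronic energy amounts to 6.0 kcal/mol, the benzyl member's to 2.6 kcal/mol, so that the benzyl member lies 3.4 kcal/mol lower.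

In free energy, 6.9 kcal/mol is computed as the reaction energy of the cyclopropyl member, 4.2 kcal/mol as that of the benzyl member: a difference of 2.7 kcal/mol, and the benzyl member lies lower.

Subtracting the cyclopropyl member's reaction energy from the benzyl member's gives the energy of a formal exchange: the benzyl member's reaction forwards, the cyclopropyl member's backwards.

On going from electronic energy to free energy the reaction energy of the cyclopropyl member shifts by +0.9 kcal/mol, the one of the benzyl member by +1.6 kcal/mol; with its sign, the difference is -3.4 kcal/mol before and -2.7 kcal/mol after the change, 0.7 kcal/mol apart.

For 146 counted pairs from 120 reactions of the class, a pair's difference changes by a median of 0.5 kcal/mol, against 1.1 kcal/mol for a reaction energy alone, both as sizes; in eight pairs out of ten the change is 0.9 kcal/mol or less; a lower member is named in electronic energy in 95 pairs; in free energy that member stays lower in 80, gives way in none, and the call is too close in 15; the pairs counted for the class include this pair.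

Given a further pair from this class, take the difference as it stands in electronic energy and use that value in free energy: eight pairs out of ten stay within 0.9 kcal/mol; the ranking is kept in 80 of 95 ranked pairs; a difference changes by 0.5 kcal/mol in the median, a reaction energy on its own shifts by 1.1 kcal/mol: at least twice as much; whether the harmonic treatment is right in itself, these counts do not say.

In this pair the difference changes by 0.7 kcal/mol, within the rule's 0.9 kcal/mol; and the benzyl member keeps the lower reaction energy from electronic energy to free energy.

How often such an estimate holds was counted on some computed cases of the class; for further cases it may hold less often.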